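Question: how high is the barrier of the step below, and which number does it take in each kind of energy?

The step as drawn is `Fc1ccc([C:1]2([C:4](=[O:7])[N-:8][Br:3])CC2)cc1>>Fc1ccc([C:1]2([N:8]=[C:4]=[O:7])CC2)cc1.[Br-:3]`. The reactant holds a three-membered carbon ring. C1 belongs to that ring and also carries a phenyl ring with a fluorine para to C1. The remaining substituent on C1 is the carbonyl carbon C4, which has a double bond to O7 and a single bond to N8. N8 holds the negative formal charge and bears the bromine Br3. As drawn, C1-N8 forms, C1-C4 breaks and N8-Br3 breaks. C4-N8 rises to a double bond, and Br3 ends as a bromide ion. The carbon ring and the fluorophenyl group stay on C1 in the product.

The step drawn here, read from left to right, is a Hofmann rearrangement of an N-haloamide anion to an isocyanate and a halide ion.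

The drawing names the bonds and leaves the energy open. How high does the saddle point of this step stand? Does that height depend on the kind of energy quoted? What happens to the number as each term joins the bare electronic energy?

The level is ωB97M-V/def2-TZVP//B3LYP-D3(BJ)/ma-def2-SVP (with p functions on hydrogen) in a conductor-like polarizable continuum model of water, the energies are given in electronic energy and a barrier is counted from the reactant at its lowest located minimum, unless something else is named; the geometries were optimised in that medium too. The starting number is the bare one: for this saddle point the calculation gives a barrier that comes to 17.9 kcal/mol above the reactant at its lowest located minimum, in electronic energy at ωB97M-V/def2-TZVP//B3LYP-D3(BJ)/ma-def2-SVP (with p functions on hydrogen) in a conductor-like polarizable continuum model of water.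

What becomes of it once zero-point energy is counted? The step then has a barrier that comes to 16.3 kcal/mol above the reactant at its lowest located minimum, in electronic energy with zero-point energy at ωB97M-V/def2-TZVP//B3LYP-D3(BJ)/ma-def2-SVP (with p functions on hydrogen) in a conductor-like polarizable continuum model of water.

Enthalpy is the next kind in line. With it, the step has a barrier that comes to 16.5 kcal/mol above the reactant at its lowest located minimum, in enthalpy at ωB97M-V/def2-TZVP//B3LYP-D3(BJ)/ma-def2-SVP (with p functions on hydrogen) in a conductor-like polarizable continuum model of water.

Free energy comes next, and it opens two further choices: the treatment of the low modes and the standard state. The harmonic treatment gives a barrier that comes to 16.0 kcal/mol above the reactant at its lowest located minimum, in free energy (harmonic, 1 atm) at ωB97M-V/def2-TZVP//B3LYP-D3(BJ)/ma-def2-SVP (with p functions on hydrogen) in a conductor-like polarizable continuum model of water. The treatment of low modes after Grimme gives a barrier that comes to 16.0 kcal/mol above the reactant at its lowest located minimum, in free energy (low modes after Grimme, 1 atm) at ωB97M-V/def2-TZVP//B3LYP-D3(BJ)/ma-def2-SVP (with p functions on hydrogen) in a conductor-like polarizable continuum model of water.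

A standard state is the reference condition, a fixed gas pressure or a fixed concentration of the dissolved species, to which a free energy is referred. With the other standard state, the harmonic treatment gives a barrier that comes to 16.0 kcal/mol above the reactant at its lowest located minimum, in free energy (harmonic, 1 M) at ωB97M-V/def2-TZVP//B3LYP-D3(BJ)/ma-def2-SVP (with p functions on hydrogen) in a conductor-like polarizable continuum model of water. The low modes after Grimme, with that same standard state, give a barrier that comes to 16.0 kcal/mol above the reactant at its lowest located minimum, in free energy (low modes after Grimme, 1 M) at ωB97M-V/def2-TZVP//B3LYP-D3(BJ)/ma-def2-SVP (with p functions on hydrogen) in a conductor-like polarizable continuum model of water.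

Where does the step lead?

The step has a reaction energy that comes to -42.7 kcal/mol between the minima at the two ends of the path, in electronic energy at B3LYP-D3(BJ)/ma-def2-SVP (with p functions on hydrogen) in a conductor-like polarizable continuum model of water. The path has a reaction energy that comes to -39.9 kcal/mol between the minima at the two ends of the path, in electronic energy at ωB97M-V/def2-TZVP//B3LYP-D3(BJ)/ma-def2-SVP (with p functions on hydrogen) in a conductor-like polarizable continuum model of water.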